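In `N#Cc1ccc([C:5]#[N+:3][S-:4])cc1.C[C:1]#[C:2]Br>>C[c:1]1[s:4][n:3][c:5](-c2ccc(C#N)cc2)[c:2]1Br`, a para-cyanophenyl group sits on C5 of one molecule, while a methyl group sits on C1 and a bromine atom on C2 of the other. As drawn, from left to right, this step is a 1,3-dipolar cycloaddition of a nitrile sulfide to an alkyne.

The nitrile sulfide `N#Cc1ccc([C:5]#[N+:3][S-:4])cc1` is a chain of three atoms, C5, N3 and S4. C5 is joined to N3 by a triple bond, N3 carries a formal positive charge, and the terminal atom S4 carries a formal negative charge. On its other side C5 is bonded to a benzene ring, and the cyano group stands para to C5 on that ring. The carbon and nitrogen of this cyano group carry no labels, and its triple bond is drawn unchanged on both sides of the reaction. The alkyne `C[C:1]#[C:2]Br` has a triple bond between C1 and C2, and each of these two carbons bears one substituent and no hydrogen. The two ends of the chain, C5 and S4, are the atoms that bond to the alkyne. Two bonds form in this step. C5-C2 forms between the aryl-bearing carbon and the bromine-bearing carbon, and S4-C1 forms between the terminal sulfur and the methyl-bearing carbon. N3 acquires no new neighbour and stays bonded to C5 and S4. C5-N3 and C2-C1, each drawn as a triple bond in its reactant, are drawn as ring bonds in the product, and no bond breaks as drawn. The product `C[c:1]1[s:4][n:3][c:5](-c2ccc(C#N)cc2)[c:2]1Br` is an isothiazole, a five-membered ring closed by the two new bonds, with the methyl group on C1, the bromine atom on C2 and the para-cyanophenyl group on C5.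

On geometries from B3LYP-D3(BJ)/def2-SVP throughout: electronic energies in the gas phase, with barriers from the separated molecules. +1.8 kcal/mol: by so much this step's barrier moves from B3LYP-D3(BJ)/def2-SVP, 9.0 kcal/mol, to B3LYP-D3(BJ)/def2-TZVP, 10.8 kcal/mol. In its class, 298 steps computed alike, the same change comes to +2.4 kcal/mol in the median and to between +1.8 kcal/mol and +3.4 kcal/mol in eight of ten: this step lies at the lower edge of that span. For a next step of this class computed alike: add the class's median to the barrier at B3LYP-D3(BJ)/def2-SVP and allow for 1.0 kcal/mol: so near the sum came to the barrier at B3LYP-D3(BJ)/def2-TZVP in eight of ten or more of these steps. For this step too the sum came within the allowance: 11.4 kcal/mol, 0.6 kcal/mol from its barrier at B3LYP-D3(BJ)/def2-TZVP.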